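`Cl[c:4]1o[cH:2][cH:8][cH:9]1.CO/[CH:7]=[CH:6]/C=O`

Two new bonds have to be made here: C4-C6 forms and C2-C7 forms. Nothing is cut outright. Inside the furan `Cl[c:4]1o[cH:2][cH:8][cH:9]1`, C4-C9 drops to a single bond and C8-C2 drops to a single bond, while C9-C8 rises to a double bond. In the alkene partner `CO/[CH:7]=[CH:6]/C=O`, C6-C7 drops to a single bond. C4 is the ring carbon that bears the chlorine, and it is joined to C6, the alkene carbon that carries the aldehyde group. C2, the unsubstituted carbon on the other side of the ring oxygen, is joined to C7, the carbon with the methoxy group. The outcome is the oxygen-bridged bicycle `CO[C@H:7]1[C@@H:2]2O[C@@:4](Cl)([CH:9]=[CH:8]2)[C@@H:6]1C=O`.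

At the saddle point the reacting atoms form a ring of six atoms, in the exo arrangement, with the aldehyde carbonyl group s-cis to the C6-C7 double bond. The saddle point and the minima on both sides were optimised at B3LYP-D3(BJ)/def2-SVP in the gas phase; the other levels are single points on those geometries.

As a bench chemist I read a paper's barrier as one number, yet it always belongs to some level. How high is this barrier at the geometry's own level? What do the other two levels make of the same saddle point? And what of the reaction energy?

A word on conventions comes before any number: what follows is electronic energy at B3LYP-D3(BJ)/def2-SVP in the gas phase wherever nothing else is named, with each barrier counted from the separated molecules.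

For the barriers, on the geometries optimised at B3LYP-D3(BJ)/def2-SVP, the saddle point's and those of the minima on both sides, the barrier in electronic energy above the separated molecules in the gas phase comes to 24.2 kcal/mol at B3LYP-D3(BJ)/def2-SVP, 33.7 kcal/mol at B3LYP/6-31G(d) and 20.8 kcal/mol at PBE0-D3(BJ)/def2-SVP.

The reaction energies deserve a paragraph of their own. The geometry's own level yields a reaction energy in electronic energy between the separate, relaxed molecules of the two sides at B3LYP-D3(BJ)/def2-SVP in the gas phase that comes to -2.2 kcal/mol. The second level returns a reaction energy in electronic energy between the separate, relaxed molecules of the two sides at B3LYP/6-31G(d)//B3LYP-D3(BJ)/def2-SVP in the gas phase that comes to 4.8 kcal/mol. From the third comes a reaction energy in electronic energy between the separate, relaxed molecules of the two sides at PBE0-D3(BJ)/def2-SVP//B3LYP-D3(BJ)/def2-SVP in the gas phase that comes to -10.3 kcal/mol.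

Now the shifts of the barrier against the geometry's own level, in the same order of levels. In electronic energy in the gas phase, the change from B3LYP-D3(BJ)/def2-SVP to B3LYP/6-31G(d)//B3LYP-D3(BJ)/def2-SVP raises the barrier, counted from the separated molecules, by 9.5 kcal/mol. In electronic energy in the gas phase, the change from B3LYP-D3(BJ)/def2-SVP to PBE0-D3(BJ)/def2-SVP//B3LYP-D3(BJ)/def2-SVP lowers the barrier, counted from the separated molecules, by 3.4 kcal/mol.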